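In `O=[C:4]=[C:2](F)F.FC(F)(F)O[C:8]#[C:6]C(F)(F)F>>O=[C:4]1[C:2](F)(F)[C:8](OC(F)(F)F)=[C:6]1C(F)(F)F` two bonds have to be made: C2-C8 and C4-C6. No bond is drawn as breaking outright, yet two bonds change as drawn. C2-C4 drops to a single bond, and C6-C8 is drawn triple on the left side and double on the right.

The structures say which atoms meet. C4 carries the oxygen and C2 carries the two fluorines. On the other molecule, C8 carries the trifluoromethoxy group and C6 the trifluoromethyl group. C2 is joined to C8 and C4 to C6, so the product holds a ring of four carbon atoms as drawn.

As drawn, from left to right, this step is a [2+2] cycloaddition of a ketene with an alkyne to a cyclobutenone.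

How high is the saddle point on the way to that ring? The saddle point and the minima on both sides were optimised at B3LYP-D3(BJ)/def2-SVP in gas phase. That is the geometry's own level, and each other level in this text is a single point on those structures. Unless something else is named, an energy here is an electronic energy at B3LYP-D3(BJ)/def2-SVP in the gas phase and a barrier is counted from the separated molecules. For the geometry's own level, the calculation gives a 5.3 kcal/mol barrier at B3LYP-D3(BJ)/def2-SVP in the gas phase, in electronic energy, above the separated molecules.

What number comes out when the structures stay as they are and the basis set is exchanged? One exchange brings a 3.0 kcal/mol barrier at B3LYP-D3(BJ)/6-31G(d)//B3LYP-D3(BJ)/def2-SVP in the gas phase, in electronic energy, above the separated molecules. The other basis set brings an 8.3 kcal/mol barrier at B3LYP-D3(BJ)/def2-TZVP//B3LYP-D3(BJ)/def2-SVP in the gas phase, in electronic energy, above the separated molecules. With another functional on the same structures, the calculation arrives at a 7.6 kcal/mol barrier at M06-2X/6-31G(d)//B3LYP-D3(BJ)/def2-SVP in the gas phase, in electronic energy, above the separated molecules.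

What of the far end of the step, the cyclobutenone itself? At the geometry's own level, the step comes to a reaction energy of -83.2 kcal/mol at B3LYP-D3(BJ)/def2-SVP in the gas phase, in electronic energy, between the separate, relaxed molecules of the two sides. The first exchange of basis set yields a reaction energy of -86.2 kcal/mol at B3LYP-D3(BJ)/6-31G(d)//B3LYP-D3(BJ)/def2-SVP in the gas phase, in electronic energy, between the separate, relaxed molecules of the two sides. The second one yields a reaction energy of -76.5 kcal/mol at B3LYP-D3(BJ)/def2-TZVP//B3LYP-D3(BJ)/def2-SVP in the gas phase, in electronic energy, between the separate, relaxed molecules of the two sides. The change of functional gives a reaction energy of -86.5 kcal/mol at M06-2X/6-31G(d)//B3LYP-D3(BJ)/def2-SVP in the gas phase, in electronic energy, between the separate, relaxed molecules of the two sides.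

How large is each difference in the barrier, and in which direction, when measured from the geometry's own level? The levels come in the same order as before. For the first exchange of basis set, going from B3LYP-D3(BJ)/def2-SVP to B3LYP-D3(BJ)/6-31G(d)//B3LYP-D3(BJ)/def2-SVP, in electronic energy in the gas phase, lowers the barrier, counted from the separated molecules, by 2.3 kcal/mol. For the second exchange, going from B3LYP-D3(BJ)/def2-SVP to B3LYP-D3(BJ)/def2-TZVP//B3LYP-D3(BJ)/def2-SVP, in electronic energy in the gas phase, raises the barrier, counted from the separated molecules, by 3.0 kcal/mol. Finally, for the change of functional, going from B3LYP-D3(BJ)/def2-SVP to M06-2X/6-31G(d)//B3LYP-D3(BJ)/def2-SVP, in electronic energy in the gas phase, raises the barrier, counted from the separated molecules, by 2.3 kcal/mol. Outside that comparison, for steps of this kind the more reliable ωB97M-V/def2-TZVP puts the reaction energy about 5 kcal/mol lower than B3LYP-D3(BJ)/def2-TZVP does, which would make it about -82 kcal/mol for this step.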